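`CCO[C:7]1=[C:6](Cl)[C:5](=[O:2])[C:9](=[O:8])[O:3]1`

An ethoxy group sits on C7, a chlorine on C6, and the two carbonyl carbons C5 and C9 stand next to each other in the ring; the reaction as drawn is `CCO[C:7]1=[C:6](Cl)[C:5](=[O:2])[C:9](=[O:8])[O:3]1>>CCO[C:7]([C:6](Cl)=[C:5]=[O:2])=[O:3].[C-:9]#[O+:8]`. The step drawn here, read from left to right, is a loss of carbon monoxide from a furan-2,3-dione to an alpha-oxoketene.

The reactant `CCO[C:7]1=[C:6](Cl)[C:5](=[O:2])[C:9](=[O:8])[O:3]1` has a ring of five atoms: O3, C7, C6, C5 and C9. O3 is the one ring oxygen, bonded to C7 and to C9. C7 and C6 share the ring's carbon-carbon double bond. C7 carries the ethoxy group through its oxygen, and C6 carries the chlorine. C5 bears O2 as a ketone carbonyl. C9 bears O8 as a carbonyl and has just two further neighbours, C5 and O3.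

Two bonds break, both at C9: O3-C9 and C9-C5. The ring is open, and C9 leaves with O8 as `[C-:9]#[O+:8]`. C9-O8, a double bond in the reactant, is drawn there as a triple bond, with a negative formal charge on C9 and a positive one on O8. In the remaining chain, O3-C7 rises to a double bond, C5-C6 rises to a double bond, and C6-C7 drops to a single bond. The open-chain product `CCO[C:7](=[O:3])[C:6](Cl)=[C:5]=[O:2]` has an ester group at C7, which now bears O3 as its carbonyl oxygen beside the ethoxy group. C6 keeps the chlorine, and C5 is the ketene carbon, double-bonded to both C6 and O2.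

Barriers from the reactant at its lowest located minimum, in electronic energy, in the gas phase, on geometries optimised at B3LYP-D3(BJ)/def2-SVP. Between B3LYP-D3(BJ)/def2-SVP and B3LYP-D3(BJ)/def2-TZVP this step's barrier moves by -2.7 kcal/mol: from 20.8 kcal/mol to 18.1 kcal/mol. Its class, 219 steps computed alike, has a median of -3.4 kcal/mol for that change, with eight of ten from -4.3 kcal/mol to -2.9 kcal/mol: this step lies over the upper end of that span. What to allow for on a next step of this class computed alike: 0.9 kcal/mol around the barrier at B3LYP-D3(BJ)/def2-SVP with the class's median added, as in eight of ten or more of these steps. Tried on this step: 17.4 kcal/mol expected, 18.1 kcal/mol found at B3LYP-D3(BJ)/def2-TZVP: off by 0.7 kcal/mol, inside the allowance.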